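Methyl member: `COC(=O)C[N:3]=[N+:1]=[N-:7].C/[CH:9]=[CH:2]/C>>COC(=O)C[N:3]1[N:1]=[N:7][C@H:2](C)[C@H:9]1C`

Formyl member: `COC(=O)C[N:3]=[N+:1]=[N-:7].C/[CH:2]=[CH:9]/C=O>>COC(=O)C[N:3]1[N:1]=[N:7][C@H:2](C)[C@H:9]1C=O`

Taken from left to right as drawn, each of the two reactions is a 1,3-dipolar cycloaddition of an azide to an alkene.

Same in both: the left-hand side holds one azide, a chain of N3, N1 and N7, with N3 bonded to a methylene that carries the methyl ester group. N1 has a formal plus charge and N7 a formal minus charge. Its partner is an alkene with the double bond C9-C2 and a methyl group on C2. The right-hand side of each is one neutral molecule with a five-membered ring of N3, N1, N7, C2 and C9. That side has two bonds the left-hand side lacks: N3-C9 and N7-C2, the new bonds that close the ring. C9-C2 drops to a single bond, and N3-N1 drops to a single bond. Nothing is cut apart: every atom of the azide and of the alkene is still in the product. The one changed group stands directly on C9, an atom whose bonds change, on both sides: a methyl group in the methyl member, a formyl group in the formyl member. On the left it is on the alkene carbon C9; on the right it is on the ring carbon C9, bonded to N3 and C2.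

Lower means further towards the negative; at 1.0 kcal/mol or less apart, two reaction energies are too close to call; the same structures, those optimised in the gas phase, are used in both media; either member's reaction energy is a difference between the separate, relaxed molecules of the two sides: right-hand side less left-hand side; what is compared throughout is the electronic reaction energy at B3LYP-D3(BJ)/def2-SVP.

For the reaction energy in the gas phase the calculation returns -31.4 kcal/mol for the methyl member and -26.0 kcal/mol for the formyl member; the two differ by 5.4 kcal/mol, with the methyl member the lower.

In a conductor-like polarizable continuum model of toluene, -32.1 kcal/mol is computed as the reaction energy of the methyl member, -25.6 kcal/mol as that of the formyl member; the difference comes to 6.5 kcal/mol, and the lower value belongs to the methyl member.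

The difference, the formyl member's reaction energy less the methyl member's, is itself a reaction energy: that of a formal exchange, the formyl member's reaction run forwards and the methyl member's run backwards.

From the gas phase to the conductor-like model of toluene, -0.7 kcal/mol is the shift of the methyl member's reaction energy and +0.4 kcal/mol that of the formyl member's; the difference between the two changes by 1.1 kcal/mol, from +5.4 kcal/mol to +6.5 kcal/mol.

For this class the count runs over 837 pairs, which draw on 758 reactions: the median shift of a reaction energy is 0.5 kcal/mol in size, the median change of a difference 0.3 kcal/mol; eight in ten differences change by 0.7 kcal/mol or less; a lower member can be named in the gas phase in 574 pairs: in the conductor-like model of toluene the same member is lower in 541, the other in none, and the call is too close in 33; this pair was itself counted for the class.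

In the case of one more pair from this class, no correction is applied: the difference in the gas phase is taken over in the conductor-like model of toluene, and eight times out of ten that misses by 0.7 kcal/mol or less; of the 574 ranked pairs the ranking survives in 541; one reaction energy alone shifts by 0.5 kcal/mol in the median, more than the 0.3 kcal/mol of a difference but short of double; the counts compare one setting with the other and give no verdict on the continuum model.

This pair's own difference changes by 1.1 kcal/mol between the two settings, outside the rule's 0.7 kcal/mol; the ranking is the same both times: the methyl member lies lower in the gas phase and in the conductor-like model of toluene.

How often such an estimate holds was counted on some computed cases of the class; for further cases it may hold less often.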